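Bonds to make in `[CH:9]#[N+:1][CH2-:3].COc1cccc([C:4]#[CH:7])c1>>COc1cccc([C:4]2=[CH:7][CH:9]=[N:1][CH2:3]2)c1`: C9-C7 and C3-C4. The step drawn here, read from left to right, is a 1,3-dipolar cycloaddition of a nitrile ylide to an alkyne. The ylide `[CH:9]#[N+:1][CH2-:3]` is a three-atom chain: C9 carries one hydrogen and is triple-bonded to N1, N1 bears the formal positive charge, and C3 is a methylene end with the formal negative charge. The alkyne `COc1cccc([C:4]#[CH:7])c1` is terminal: C7 carries its hydrogen, and C4 carries a benzene ring with a methoxy group meta to the alkyne. Bonds to break: none, as drawn. The new bond C9-C7 forms between the hydrogen-bearing carbon of the ylide and the hydrogen-bearing carbon of the alkyne. The new bond C3-C4 forms between the methylene end and the carbon that bears the benzene ring. In the product `COc1cccc([C:4]2=[CH:7][CH:9]=[N:1][CH2:3]2)c1` the atoms C4, C7, C9, N1 and C3 make a five-membered ring, and both formal charges are gone. C7-C4, a triple bond in the alkyne, is a double bond in that ring, and C9 and N1 are now doubly bonded. All barriers rest on electronic energies from B3LYP-D3(BJ)/def2-SVP; no structure was relaxed in a solvent model: each such model acts on the gas-phase geometries as they are; every barrier is taken from the separated molecules. From the gas phase to a conductor-like polarizable continuum model of toluene this step's barrier goes from 6.1 kcal/mol to 7.2 kcal/mol: a change of +1.1 kcal/mol. With 305 steps of this class counted, the median shift of the barrier is +1.0 kcal/mol; eight of ten lie between +0.6 kcal/mol and +1.4 kcal/mol; this step is one of the counted; it lies within that span. Where a further step of this class comes in, the estimate of the barrier in the conductor-like model of toluene is the value in the gas phase plus 1.0 kcal/mol, in most cases within 0.4 kcal/mol, the farthest that the span runs from its median; the margin is on the shift alone, not on how true the continuum model is. With this step's own numbers the rule reads 6.1 kcal/mol plus 1.0 kcal/mol, or 7.1 kcal/mol, while the conductor-like model of toluene gives 7.2 kcal/mol; the gap, 0.1 kcal/mol, lies inside the margin; had nothing been added, 1.1 kcal/mol would lie between the two.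

How often such an estimate holds was counted on some computed cases of the class; for further cases it may hold less often.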